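Let us begin with what the forecaster could see: the structures, the bonds that change and the question asked. It could see no number of the calculation. Here is the step on our board: `[O-][S@@+](Cc1n[cH:2][cH:8][c:3](OCC(F)(F)F)c1Cl)c1nc2cscc2[nH]1.[CH3:1]>>[O-][S@@+](CC1=C(Cl)[C:3](OCC(F)(F)F)[C@H:8]([CH3:1])[CH:2]=N1)c1nc2cscc2[nH]1`.

We read the drawing slowly. The methyl carbon is C1. The ring carbon C8 carries a hydrogen and sits between C2, which is bonded to the ring nitrogen, and C3, which carries the trifluoroethoxy group. The sulfinyl side chain stands on the ring carbon at the other side of that nitrogen, next to the carbon with the chlorine. One bond forms, C8-C1. In the product C8 has both the methyl group and its hydrogen, and C2-C8 and C8-C3 are drawn as single bonds.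

The step is an addition of a small carbon radical to a ring carbon of a six-membered aromatic ring.

Now the forecaster's reasoning. The forecaster pictured C8 turning tetrahedral, with the unpaired electron mainly on C3. The forecaster reasoned that the methyl radical would be quite reactive. It reasoned that the new bond would pay for much of what the ring gives up. The forecaster judged that attack at C8 would meet little hindrance. The forecaster thought that the oxygen on C3 would help slightly through lone-pair donation, but it reasoned that the trifluoroethyl group would weaken this help. It thought that the chlorine and the ring nitrogen would make the ring somewhat more electron-poor, and that a slightly nucleophilic methyl radical would tolerate this well. The forecaster expected an early transition state with a long forming bond and only slight pyramidalisation at C8.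

Before we write any energy on the board, counting starts at the separated molecules, with gas-phase electronic energy. Behind structures and energies stands OrbMol v2, a neural network potential.

For the height of the step the calculation yields a barrier of 7.2 kcal/mol; the blind guess of 7.5 kcal/mol for the barrier lies 0.3 kcal/mol over the calculated value. The whole step comes with a reaction energy of -17.4 kcal/mol, between the isolated, relaxed molecules of both sides. The path was traced from a single starting conformer.

Now we look at the geometry, beginning with the two ring bonds around the attacked carbon. The optimised structures give C8-C3 at 1.39 Å at the path's start and a C2-C8 distance of 1.39 Å at the start of the path. Next on the board go a C8-C3 distance of 1.41 Å at the transition state and a C2-C8 distance of 1.42 Å at the saddle point. Then come a C8-C3 distance of 1.50 Å at the end of the path, a C2-C8 distance of 1.50 Å at the end of the path and a C8-C1 distance of 1.55 Å at the path's end.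

One distance remains, the forming bond at the saddle point. We write down a C8-C1 distance of 2.17 Å at the transition state, and the guess of 2.28 Å for C8-C1 is 0.11 Å longer than the calculated value. The potential was fitted to ωB97M-V in def2-TZVPD. One shift fitted to DFT on like steps raised the energy of the separated reactants by four tenths of a kcal/mol.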